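`Fc1c(F)c(F)c([C:2]#[N+:8][CH-:6][C:10]2=[C:1]([CH3:3])CCC2)c(F)c1F`

Which of the bonds H3-C2 and H3-C3 has to be made, and which broken, in `Fc1c(F)c(F)c([C:2]#[N+:8][CH-:6][C:10]2=[C:1]([CH3:3])CCC2)c(F)c1F>>Fc1c(F)c(F)c(/[CH:2]=[N:8]/[CH:6]=[C:10]2/CCC[C:1]2=[CH2:3])c(F)c1F`?

The step drawn here, read from left to right, is a [1,6] shift of hydrogen from a methyl group, cis to the dipole on the far carbon of the vinyl group, to the nitrile carbon of a C-vinyl nitrile ylide, giving a 2-azatriene.

H3-C2 forms and H3-C3 breaks. H3 begins as one of the three hydrogens of the methyl group, whose carbon is C3, and passes to C2, a carbon that holds no hydrogen in the reactant.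

What stands at the two ends of this shift? C3 is bonded to C1, and C1 lies next to C10 in a five-membered carbocycle. C2 bears a pentafluorophenyl group and is triply bonded to N8, which carries a formal positive charge. N8 is joined to C6, which holds one hydrogen and a formal negative charge, and C6 is joined to C10.

Which further bonds change in the drawing? C3-C1 rises to a double bond, and C3 becomes a methylene end on the ring. C1-C10 drops to a single bond. C10-C6 rises to a double bond, which stands outside the ring.

What does the product carry at C2? This carbon holds H3 beside the pentafluorophenyl group and is doubly bonded to N8, and the molecule as drawn has no formal charge.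

Nothing was optimised in a solvent model: the gas-phase geometries are kept, and the energy in such a model is computed on them as they are; one level serves throughout, B3LYP-D3(BJ)/def2-SVP, and the energies are electronic; as its zero a barrier has the reactant at its lowest located minimum. This step's barrier is 15.2 kcal/mol in the gas phase and 16.2 kcal/mol in a conductor-like polarizable continuum model of acetonitrile, and the shift is +1.0 kcal/mol. In the class as counted, 166 steps, the barrier shifts by a median of +1.2 kcal/mol, in eight of ten steps by +0.8 kcal/mol to +1.5 kcal/mol; this step belongs to those counted and lies within that span. Turning to a further step of this class, add 1.2 kcal/mol to the value in the gas phase, and the result estimates that step's barrier in the conductor-like model of acetonitrile; the margin that goes with the estimate is 0.4 kcal/mol (so far does the span reach from its median); that margin is on the change of medium alone. With this step's own numbers the rule reads 15.2 kcal/mol plus 1.2 kcal/mol, or 16.4 kcal/mol, and the calculation in the conductor-like model of acetonitrile has 16.2 kcal/mol, a distance of 0.2 kcal/mol, inside the margin; had nothing been added, 1.0 kcal/mol would lie between the two.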